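How high is the saddle point between the two sides of this drawing? Let us put the step on the board: `c1c(cc(cc1)/N=C/C1=C2NC=C(C(N2[C@H](CC1)C)=O)[C:9]([O-:7])=O)Br.[CH3:3][Cl:1]>>N1C=C(C(=O)N2[C@@H](C)CCC(=C12)/C=N/c1cc(ccc1)Br)[C:9](=O)[O:7][CH3:3].[Cl-:1]`

What happens here is a displacement of halide from an alkyl halide by a carboxylate.

We read the left side with care. O7 carries the formal negative charge, and C9 bears O7 together with a doubly bonded oxygen. C9 stands on a ring carbon, and that ring carbon has a ring carbonyl group as its neighbour. The ring is six-membered and shares a carbon-nitrogen edge with a second six-membered ring, which bears the methyl group and the imine with its bromophenyl ring. The other partner is very small: C3 carries three hydrogens and Cl1. Comparing the two sides, we see that one bond forms, O7-C3, and one breaks, C3-Cl1. On the right, C9 belongs to an ester group and the chloride stands alone.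

That leaves us several open questions. How long are the two bonds at the transition state? Do O7, C3 and Cl1 line up there? How much of each bond is present, and which partner gives up charge?

Let us take the lengths on either side. The chloromethane has C3-Cl1 measuring 1.80 Å at the path's reactant end, and the ester has O7-C3 measuring 1.43 Å at the product end. Between these two pictures, the calculation places 2.01 Å for O7-C3 and 2.25 Å for C3-Cl1 at the saddle point. The three atoms stand with O7-C3-Cl1 at 177° at the saddle.

Now we turn to how much bond is there, and here bond orders (Wiberg) and charges stem from GFN2-xTB. The saddle point has O7-C3 with a bond order of 0.35 in the transition structure and C3-Cl1 with a bond order of 0.53. What about the bond that joins O7 to its own carbon? Here we find C9-O7 with a bond order of 1.40.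

Which way does the charge go? In the calculation, the substrate has given up charge at the saddle point, and the chloromethane has taken up charge at the transition state.

We can now return to our opening question.

The source of the energies and geometries is the neural network potential OrbMol v2.

Throughout, barriers count from the separate molecules, in gas-phase free energy (298 K and 1 atm, low modes treated after Grimme), save where noted.

The calculation gives this step a barrier of 20.9 kcal/mol. The path started from a single initial conformer.

And how do the two sides of the drawing compare? We arrive at a reaction energy of 12.5 kcal/mol between the separate, relaxed molecules of both sides. The potential imitates ωB97M-V/def2-TZVPD. In a polar solvent, which stabilises the halide ion, such an alkylation as a rule runs downhill; the uphill reaction energy holds for the gas phase.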